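`C=[C:8](N)[CH:2](N)[C:1](C)=[O:6]`

Read as drawn, this step has an amino group on each of two neighbouring carbons, C8 and C2, and a carbonyl carbon, C1, bonded to C2: `C=[C:8](N)[CH:2](N)[C:1](C)=[O:6]>>C=[C:8](N)[O:6]/[C:1](C)=[CH:2]/N`. What is called its class here: steps of two public data sets, computed anew, whose bonds form, break and change in order between the same elements and in the same pattern as this one's.

The reactant, `C=[C:8](N)[CH:2](N)[C:1](C)=[O:6]`, is an open-chain amino ketone whose five carbon atoms form one unbranched chain. At one end of that chain a methyl group stands on C1, which carries a double bond to the carbonyl oxygen O6. At the other end a methylene group is double-bonded to C8, which also bears an amino group and is singly bonded to C2. C2 lies between the two halves of the molecule and bears one hydrogen and the second amino group, besides its bonds to C1 and C8.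

One molecule enters the step and one leaves it, and neither side carries a formal charge. C8 exchanges one partner for another: the C8-C2 bond breaks and the C8-O6 bond forms, in the same step. Within the old carbonyl unit, C1-C2 rises to a double bond and C1-O6 drops to a single bond. The methyl group, the methylene group, both amino groups and the hydrogen on C2 stay on the carbons that bear them in the reactant. In the product, `C=[C:8](N)[O:6]/[C:1](C)=[CH:2]/N`, O6 is an ether oxygen, and each of its two carbons belongs to a carbon-carbon double bond. At the saddle point the reacting atoms C8, C2, C1 and O6 form a ring of four atoms.

Counted from the minimum at the reactant end of the path: electronic energies, gas phase, geometries from B3LYP-D3(BJ)/def2-SVP throughout. +1.0 kcal/mol: by so much this step's barrier moves from B3LYP/def2-SVP, 83.0 kcal/mol, to B3LYP-D3(BJ)/def2-SVP, 84.0 kcal/mol. For that change the class's median is +0.3 kcal/mol over 241 steps computed alike; eight of ten lie between -0.4 kcal/mol and +0.7 kcal/mol; this step lies over the upper end of that span. A small median move, +0.3 kcal/mol: what counts on a next step of this class computed alike is the allowance, 0.7 kcal/mol around the barrier at B3LYP/def2-SVP with the median added: it held in eight of ten or more of these steps. For this step the sum is 83.3 kcal/mol and the barrier at B3LYP-D3(BJ)/def2-SVP 84.0 kcal/mol: 0.7 kcal/mol apart, within the allowance; that allowance is the span's longer side: a step can lie beyond the nearer end of the span and within the allowance; taken as it is, the barrier at B3LYP/def2-SVP misses that at B3LYP-D3(BJ)/def2-SVP by 1.0 kcal/mol; this step is itself among the 241 steps counted.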